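`C=C/[CH:7]=[CH:1]\[CH:9]=[CH:4]/[CH2:5]C(F)(F)F>>C=C[CH2:7]/[CH:1]=[CH:9]\[CH:4]=[CH:5]\C(F)(F)F`

`C=C/[CH:7]=[CH:1]\[CH:9]=[CH:4]/[CH2:5]c1ccco1>>C=C[CH2:7]/[CH:1]=[CH:9]\[CH:4]=[CH:5]\c1ccco1`

The two reactions shown share their class: either one, taken from left to right as drawn, is a [1,5]-sigmatropic hydrogen shift.

The single change between the two structures is the group on C5: a trifluoromethyl group in the trifluoromethyl member and, in the 2-furyl member, a 2-furyl group bound through the ring carbon next to the oxygen. On the left-hand side of each reaction stands an open chain with a vinyl end joined to C7, double bonds at C1-C7 and C4-C9, and at its other end the saturated carbon C5, which carries the group and the hydrogen H5. On the right-hand side stands an isomer in which C7 is the saturated carbon and bears the former H5. In both reactions the right-hand side has the bond H5-C7, which the left-hand side lacks, and H5-C5 is gone. C5-C4 and C9-C1 are drawn single on the left-hand side and double on the right-hand side; C4-C9 and C1-C7 are drawn double on the left-hand side and single on the right-hand side. On both sides the group stands directly on C5, an atom whose bonds change. Between the group and C7 lie the atoms C5, C4, C9 and C1.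

The four numbers rest on the structures optimised at B3LYP-D3(BJ)/def2-SVP, on which the harmonic frequencies are computed at the same level; a reaction energy is, for both members, the difference between the reactant and the product, each at its lowest located minimum, left-hand side subtracted from right-hand side; the reaction energies compared come from the single level B3LYP-D3(BJ)/def2-SVP, for the gas phase; two reaction energies within 1.0 kcal/mol of each other are too close to call; otherwise the more negative one is named as the lower; free energy is meant at 298.15 K, with each molecule as an ideal gas at 1 atm.

In electronic energy, 7.8 kcal/mol is computed as the reaction energy of the trifluoromethyl member, -1.7 kcal/mol as that of the 2-furyl member, so that the 2-furyl member lies 9.5 kcal/mol lower.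

The trifluoromethyl member has a reaction energy of 6.9 kcal/mol in free energy, the 2-furyl member one of -1.2 kcal/mol; the 2-furyl member's reaction energy is the lower of the two, by 8.1 kcal/mol.

Run the 2-furyl member's reaction forwards and the trifluoromethyl member's backwards, on paper: the energy of that exchange is the 2-furyl member's reaction energy less the trifluoromethyl member's.

The step from electronic energy to free energy changes the reaction energy of the trifluoromethyl member by -0.9 kcal/mol and that of the 2-furyl member by +0.5 kcal/mol; the difference was -9.5 kcal/mol and becomes -8.1 kcal/mol: a change of 1.4 kcal/mol.

For 146 pairs from 105 reactions of the class, the median shift of a reaction energy is 0.4 kcal/mol in size, the median change of a difference 0.4 kcal/mol; eight in ten differences change by 0.8 kcal/mol or less; ranking is possible in electronic energy for 81 pairs: in free energy the ranking comes out the same in 66, opposite in none, too close to call in 15; that count includes this pair.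

In the case of one more pair from this class, the difference in electronic energy serves as the estimate in free energy, to within 0.8 kcal/mol eight times out of ten; in 66 of the 81 ranked pairs the lower member stays the same; here the difference is no steadier than a single reaction energy, whose median shift is 0.4 kcal/mol against 0.4 kcal/mol; whether the harmonic treatment is right in itself, these counts do not say.

This pair: a change of 1.4 kcal/mol in the difference, outside the 0.8 kcal/mol that covers eight pairs in ten; the ranking is the same both times: the 2-furyl member lies lower in electronic energy and in free energy.

How often such an estimate holds was counted on some computed cases of the class; for further cases it may hold less often.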